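`C[Si:6](C)(C)[C:3](c1ccc(Cl)cc1)=[O:9]`

Three methyl groups sit on the silicon atom Si6 of the reactant, `C[Si:6](C)(C)[C:3](=[O:9])c1ccc(Cl)cc1`, and Si6 is bonded directly to the carbonyl carbon C3. That carbon also bears a benzene ring with chlorine in the para position, and O9 is its double-bonded partner. The reaction as drawn is `C[Si:6](C)(C)[C:3](c1ccc(Cl)cc1)=[O:9]>>C[Si:6](C)(C)[O:9][C:3]c1ccc(Cl)cc1`. In the same step Si6-O9 forms and Si6-C3 breaks, and C3-O9 drops to a single bond. In the drawing C3 is left with only two neighbours, O9 and the ring, while Si6 keeps its three methyl groups. The step drawn here, read from left to right, is a 1,2-shift of silicon from carbon to oxygen in an acylsilane.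

The forecaster reasoned that the new silicon-oxygen bond should be considerably stronger than the lost silicon-carbon bond. The loss of the carbonyl double bond and the creation of a carbene were expected to be costly. The forecaster concluded that this cost should outweigh the silicon-oxygen gain, so the step should be clearly uphill. The oxygen lone pair and the ring were expected to stabilise the carbene, so the climb should not be enormous. The forecaster pictured silicon bridging C3 and O9 in a cyclic transition state. It expected the carbonyl pi bond to be largely broken before the new silicon-oxygen bond was complete, so the saddle point should lie well above the product.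

Throughout, energies are given in electronic energy at ωB97M-V/def2-TZVP//B3LYP-D3(BJ)/def2-SVP in the gas phase, unless something else is named, and a barrier is counted from the reactant at its lowest located minimum. In the calculation the step faces a barrier of 28.5 kcal/mol in electronic energy above the reactant at its lowest located minimum at ωB97M-V/def2-TZVP//B3LYP-D3(BJ)/def2-SVP in the gas phase. The blind forecast of 33.0 kcal/mol for the barrier in electronic energy above the reactant at its lowest located minimum at ωB97M-V/def2-TZVP//B3LYP-D3(BJ)/def2-SVP in the gas phase was 4.5 kcal/mol too high.

The same saddle point can be quoted in other kinds of energy. The first correction brings a barrier of 27.4 kcal/mol in electronic energy with zero-point energy above the reactant at its lowest located minimum at ωB97M-V/def2-TZVP//B3LYP-D3(BJ)/def2-SVP in the gas phase. Next comes a barrier of 27.1 kcal/mol in enthalpy above the reactant at its lowest located minimum at ωB97M-V/def2-TZVP//B3LYP-D3(BJ)/def2-SVP in the gas phase. The free energy of activation is the difference in free energy between the saddle point and the reactant, the quantity that enters the rate constant of a step. The harmonic treatment yields a barrier of 27.9 kcal/mol in free energy (harmonic, 1 atm) above the reactant at its lowest located minimum at ωB97M-V/def2-TZVP//B3LYP-D3(BJ)/def2-SVP in the gas phase. The treatment of the low modes yields a barrier of 27.8 kcal/mol in free energy (low modes after Grimme, 1 atm) above the reactant at its lowest located minimum at ωB97M-V/def2-TZVP//B3LYP-D3(BJ)/def2-SVP in the gas phase. The standard state comes at the end of this sequence, with a barrier of 27.9 kcal/mol in free energy (harmonic, 1 M) above the reactant at its lowest located minimum at ωB97M-V/def2-TZVP//B3LYP-D3(BJ)/def2-SVP in the gas phase and a barrier of 27.8 kcal/mol in free energy (low modes after Grimme, 1 M) above the reactant at its lowest located minimum at ωB97M-V/def2-TZVP//B3LYP-D3(BJ)/def2-SVP in the gas phase. For comparison, going from electronic energy to enthalpy at B3LYP-D3(BJ)/def2-SVP in the gas phase lowers the barrier, counted from the reactant at its lowest located minimum, by 1.4 kcal/mol. Likewise, going from electronic energy to free energy (harmonic, 1 atm) at B3LYP-D3(BJ)/def2-SVP in the gas phase moves the barrier, counted from the reactant at its lowest located minimum, by 0.6 kcal/mol, which counts as about the same.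

The method can be changed while the structures stay as they are. Keeping the structures of the saddle point and of the minima on both sides as B3LYP-D3(BJ)/def2-SVP gave them, the barrier in electronic energy above the reactant at its lowest located minimum in the gas phase is 35.2 kcal/mol at B3LYP-D3(BJ)/def2-SVP, 33.4 kcal/mol at B3LYP-D3(BJ)/6-31G(d), 28.8 kcal/mol at M06-2X/def2-TZVP, 35.2 kcal/mol at ωB97X-D/6-311+G(d,p) and 28.5 kcal/mol at ωB97M-V/def2-TZVP. Taking the methods in turn, set against B3LYP-D3(BJ)/def2-SVP, B3LYP-D3(BJ)/6-31G(d)//B3LYP-D3(BJ)/def2-SVP lowers the barrier, counted from the reactant at its lowest located minimum, by 1.8 kcal/mol, both in electronic energy in the gas phase. Next, set against B3LYP-D3(BJ)/def2-SVP, M06-2X/def2-TZVP//B3LYP-D3(BJ)/def2-SVP lowers the barrier, counted from the reactant at its lowest located minimum, by 6.4 kcal/mol, both in electronic energy in the gas phase. Finally, set against B3LYP-D3(BJ)/def2-SVP, ωB97X-D/6-311+G(d,p)//B3LYP-D3(BJ)/def2-SVP moves the barrier, counted from the reactant at its lowest located minimum, by 0.0 kcal/mol, which counts as about the same, both in electronic energy in the gas phase.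

The step leads to the species with C3 bound only to O9 and the ring. The path closes with a reaction energy of 21.5 kcal/mol in electronic energy between the minima at the two ends of the path at ωB97M-V/def2-TZVP//B3LYP-D3(BJ)/def2-SVP in the gas phase. The same path shows a reaction energy of 27.9 kcal/mol in electronic energy between the minima at the two ends of the path at B3LYP-D3(BJ)/def2-SVP in the gas phase. The two sides come to a reaction energy of 21.5 kcal/mol in electronic energy between the separate, relaxed molecules of the two sides at ωB97M-V/def2-TZVP//B3LYP-D3(BJ)/def2-SVP in the gas phase. The blind forecast of 18.0 kcal/mol for the reaction energy in electronic energy between the separate, relaxed molecules of the two sides at ωB97M-V/def2-TZVP//B3LYP-D3(BJ)/def2-SVP in the gas phase was 3.5 kcal/mol too low.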